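`C/[CH:4]=[CH:2]/[CH:7]=[CH:8]/CO.FC(F)(F)[CH:5]=[O:9]>>C[C@@H:4]1[CH:2]=[CH:7][C@H:8](CO)[O:9][C@H:5]1C(F)(F)F`

`CO/[CH:8]=[CH:7]/[CH:2]=[CH:4]/C.FC(F)(F)[CH:5]=[O:9]>>CO[C@@H:8]1[CH:7]=[CH:2][C@H:4](C)[C@@H:5](C(F)(F)F)[O:9]1`

The two reactions drawn here belong to one class: read from left to right, each is a hetero-Diels-Alder reaction of a diene with a heterodienophile.

Both reactions share the same heterodienophile, trifluoroacetaldehyde, whose carbon C5 carries a trifluoromethyl group and is double-bonded to the oxygen O9. Both also share a diene chain of four carbons, C4, C2, C7 and C8, with double bonds C4-C2 and C7-C8 and a methyl group on C4. Two bonds form: C4-C5 and C8-O9. No bond breaks outright. C4-C2, C7-C8 and C5-O9 each drop to a single bond, and C2-C7 rises to a double bond. The one group that is changed sits on C8, an atom that gains a new bond. In the hydroxymethyl member, a methylene carbon bearing a hydroxyl group is attached to C8. In the methoxy member, an oxygen bearing a methyl group is attached to C8. Each product has a ring of six atoms, O9, C5, C4, C2, C7 and C8, with C2-C7 as its one double bond. In the hydroxymethyl member's product, C8 carries O9 and the hydroxymethyl group. In the methoxy member's product, C8 carries two oxygens, O9 and the methoxy oxygen.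

Gaps of 1.0 kcal/mol or less are left uncalled; either member's barrier starts from the separated molecules; the geometries come from the gas phase for both media; the kind of energy and the level stay the same throughout: electronic energy, at B3LYP-D3(BJ)/def2-SVP. The members are compared by their exo transition states, and the endo ones are left out. The hydroxymethyl member's barrier stands at 7.3 kcal/mol and the methoxy member's at 5.1 kcal/mol in the gas phase, a gap of 2.2 kcal/mol with the methoxy member as the lower. In a conductor-like polarizable continuum model of toluene, the hydroxymethyl member has a barrier of 8.5 kcal/mol and the methoxy member one of 5.5 kcal/mol; between the two lies a gap of 3.0 kcal/mol, the methoxy member being the lower. From the gas phase to the conductor-like model of toluene the hydroxymethyl member's barrier moves by +1.2 kcal/mol and the methoxy member's by +0.4 kcal/mol; taken as the methoxy member's barrier less the hydroxymethyl member's, the gap is -2.2 kcal/mol in the gas phase and -3.0 kcal/mol in the conductor-like model of toluene, a move of 0.8 kcal/mol. Over 507 counted pairs, made of 515 reactions of this class, the median size of a barrier's move is 0.5 kcal/mol, that of a gap's move 0.3 kcal/mol; 0.7 kcal/mol or less is the move of eight gaps in ten; of the 355 pairs whose gap is called in the gas phase, the order in the conductor-like model of toluene is the same in 337, the reverse in none and too close to call in 18; this pair is among those counted. Where a further pair of the class comes in, the estimate of the gap in the conductor-like model of toluene is the gap in the gas phase, to within 0.7 kcal/mol in eight cases of ten; the barriers themselves move somewhat further: 0.5 kcal/mol in the median against 0.3 kcal/mol, less than twice as far; none of these numbers says how accurate the continuum model is. With 0.8 kcal/mol, the move of this pair's gap lies beyond the allowance of 0.7 kcal/mol; the methoxy member has the lower barrier in the gas phase and in the conductor-like model of toluene alike: the order holds.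

How often such an estimate holds was counted on some computed cases of the class; for further cases it may hold less often.

Outside that comparison, on the same geometries, the more reliable ωB97M-V/def2-TZVP gives gas-phase barriers of 15.2 kcal/mol for the hydroxymethyl member and 11.9 kcal/mol for the methoxy member.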